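Which bonds have to be made and which broken, label by label, in `O=C(C(F)(F)F)[C:11]1=[CH:12][CH2:8][CH2:6][CH:4]=[CH:1]1.O=C1OC(=O)[CH:3]=[CH:13]1>>O=C(C(F)(F)F)[c:11]1[cH:12][cH:8][cH:6][cH:4][cH:1]1.O=C1OC(=O)[CH2:3][CH2:13]1`? As drawn, from left to right, this step is a transfer of two hydrogens from a dihydroarene to an alkene, drawn as one step.

Two bonds to make: H8-C13 forms and H6-C3 forms. Two bonds to break: H8-C8 breaks and C6-H6 breaks. Each hydrogen changes molecule, H8 from C8 to C13 and H6 from C6 to C3.

Now the molecules, left side. The first, `O=C(C1=CCCC=C1)C(F)(F)F`, is a six-membered carbon ring with two ring double bonds and a trifluoroacetyl group. The second, `O=C1C=CC(=O)O1`, is maleic anhydride, a five-membered ring with one carbon-carbon double bond. Right side: `O=C(c1ccccc1)C(F)(F)F` is a benzene ring carrying the same trifluoroacetyl group, and `O=C1CCC(=O)O1` is succinic anhydride, whose five-membered ring has lost that double bond.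

At the reacting atoms: C8 and C6 are the two saturated ring carbons, directly bonded, each a methylene on the left and each keeping one hydrogen on the right. The trifluoroacetyl group sits on C11, two bonds from C8 and three from C6. A carbonyl group of the anhydride sits on each of C3 and C13.

The carbon skeletons change as well. C8-C6, C8-C12, C6-C4 and C11-C1 gain double-bond character. C11-C12 and C4-C1, drawn double on the left, become bonds of the benzene ring. C13-C3 drops to a single bond.

In this class two molecules become two others; energies, geometries and harmonic frequencies alike come from B3LYP-D3(BJ)/def2-SVP, gas phase; both reaction energies are differences between the separate, relaxed molecules of the two sides, product side less reactant side; each species counts as an ideal gas at 1 atm, 298.15 K. For this step the calculation gives a reaction energy of -38.1 kcal/mol in electronic energy and of -37.9 kcal/mol in free energy: its correction is +0.2 kcal/mol. This correction is made of +0.8 kcal/mol in zero-point energy and thermal enthalpy and -0.6 kcal/mol in the entropy term. Across all classes, over 2,071 computed steps in which two molecules become two others (none larger than 23 non-hydrogen atoms), around a median of +1.9 kcal/mol, four in five of the corrections lie from +0.1 kcal/mol to +3.7 kcal/mol; a step of an unknown class can go by this: add 1.9 kcal/mol to its electronic reaction energy, give or take 1.8 kcal/mol. A step run backwards has the opposite correction, though, so that estimate holds only for steps like those counted. Among 42 counted steps of this class the median correction is +1.2 kcal/mol; +0.2 kcal/mol to +1.7 kcal/mol holds four in five; this step lies at the lower end of that range. With the class known, add 1.2 kcal/mol to a further step's electronic reaction energy to get the one in free energy, with a margin of 1.0 kcal/mol, as far as that range reaches from the median; what the margin covers is the correction's spread, not the error of a reaction energy. For this step the count of molecules alone leads to -36.2 kcal/mol, the calculation to -37.9 kcal/mol: a gap of 1.7 kcal/mol, inside the count's margin of 1.8 kcal/mol. By the class's rule the estimate is -38.1 kcal/mol plus 1.2 kcal/mol, or -36.9 kcal/mol: a gap of 1.0 kcal/mol to the computed -37.9 kcal/mol, inside that rule's margin of 1.0 kcal/mol; here the class's rule comes nearer.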